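Let us start with what is on the board, `Brc1ccc(/[CH:1]=[CH:2]\[CH2:7][O:5][CH:8]=[CH2:6])cc1`. C1 carries the bromophenyl ring and is doubly bonded to C2. C2 is joined to the methylene carbon C7, and C7 hangs on the ether oxygen O5. On the other side of O5 sits a vinyl group, C8 and then the terminal methylene C6. So we have six atoms in a row, C1, C2, C7, O5, C8, C6, with a double bond at each end of the chain.

Now the product, `Brc1ccc([C@@H:1]([CH2:6][CH:8]=[O:5])[CH:2]=[CH2:7])cc1`. C6-C1 forms, and O5-C7 breaks. C8-O5 rises to a double bond, which gives us the aldehyde, and C7-C2 rises to a double bond, which gives us the new vinyl group. C6-C8 drops to a single bond, and C2-C1 drops to a single bond. C1 ends up bearing the aryl ring, the vinyl group and the chain to the aldehyde, so it becomes a stereocentre. At the saddle point the reacting atoms form a ring of six atoms, a chair.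

What do we want to know? How high is the barrier of this step, and how much does the answer depend on the level we ask? A word on conventions for the energies: the level is B3LYP-D3(BJ)/def2-SVP in the gas phase and the energies are given in electronic energy, unless something else is named; a barrier is counted from the reactant at its lowest located minimum. The other levels are single points on the geometries optimised there.

We take the shifts level by level. We begin here: going from B3LYP-D3(BJ)/def2-SVP to B3LYP/6-31G(d)//B3LYP-D3(BJ)/def2-SVP, in electronic energy in the gas phase, raises the barrier, counted from the reactant at its lowest located minimum, by 2.3 kcal/mol. Then, going from B3LYP-D3(BJ)/def2-SVP to B3LYP-D3(BJ)/def2-TZVP//B3LYP-D3(BJ)/def2-SVP, in electronic energy in the gas phase, lowers the barrier, counted from the reactant at its lowest located minimum, by 1.7 kcal/mol. Next, going from B3LYP-D3(BJ)/def2-SVP to M06-2X/6-31G(d)//B3LYP-D3(BJ)/def2-SVP, in electronic energy in the gas phase, raises the barrier, counted from the reactant at its lowest located minimum, by 6.8 kcal/mol. Likewise, going from B3LYP-D3(BJ)/def2-SVP to M06-2X/def2-TZVP//B3LYP-D3(BJ)/def2-SVP, in electronic energy in the gas phase, raises the barrier, counted from the reactant at its lowest located minimum, by 6.8 kcal/mol. And for the remaining level, going from B3LYP-D3(BJ)/def2-SVP to ωB97M-V/def2-TZVP//B3LYP-D3(BJ)/def2-SVP, in electronic energy in the gas phase, raises the barrier, counted from the reactant at its lowest located minimum, by 5.6 kcal/mol.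

With the shifts on the board we can write the barriers beside them, in the same order: on the geometries optimised at B3LYP-D3(BJ)/def2-SVP, the saddle point's and those of the minima on both sides, the barrier in electronic energy above the reactant at its lowest located minimum in the gas phase comes to 30.5 kcal/mol at B3LYP-D3(BJ)/def2-SVP, 32.8 kcal/mol at B3LYP/6-31G(d), 28.8 kcal/mol at B3LYP-D3(BJ)/def2-TZVP, 37.4 kcal/mol at M06-2X/6-31G(d), 37.3 kcal/mol at M06-2X/def2-TZVP and 36.2 kcal/mol at ωB97M-V/def2-TZVP.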